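Start with the two molecules as drawn. In the imine `[CH2:8]=[NH:3]` the carbon C8 carries two hydrogens, the nitrogen N3 carries one, and a double bond joins them. The partner `[NH2:5][C:6](=O)N(N)N` has a carbonyl carbon C6 between two nitrogens. One of these is the amino nitrogen N5 with its two hydrogens. The other bears two further amino groups and takes no part in the bond changes.

What has to happen to reach `[NH2:5][NH:3][CH2:8][C:6](=O)N(N)N`? C8-C6 forms and N3-N5 forms, while C6-N5 breaks. In the product the imine unit stands between C6 and N5, and C8-N3 is drawn as a single bond. The reacting atoms C6, N5, N3 and C8 form a ring of four atoms at the transition state.

What would one expect from the structures alone? The forecaster reasoned that a four-centre exchange of this kind demands a large electronic reorganisation, so the barrier should be very high. It reasoned, mistakenly, that the lone pair on the neighbouring nitrogen would stiffen the bond from C6 to N5; in fact that nitrogen competes with N5 for the carbonyl, and it is N5's own lone pair that stiffens the bond. The forecaster pictured the new carbon-carbon bond building tetrahedral character at C6 and weakening the amide bond, so that N5 would come off only afterwards. The path should therefore run through a single saddle point but in two stages. The forecaster judged that the saddle point would be central in geometry, since bond making should have progressed while the leaving nitrogen should be only partly released.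

Two conventions are needed for the walk along the path. On energies, energies are given in electronic energy at B3LYP-D3(BJ)/def2-SVP in the gas phase, unless something else is named, and a barrier is counted from the complex of the two partners. On bonding, by bond order is meant the Wiberg bond order in the IAO basis.

Where do the atoms of the ring stand close to the top of the climb? Look at the two new contacts across the ring and at the amide bond opposite them: 24% into the stretch of the path in which the bonds change, the electronic energy at B3LYP-D3(BJ)/def2-SVP in the gas phase stands at 88.8 kcal/mol above the complex of the two partners; C8-C6 is 1.85 Å long (bond order 0.49), N3-N5 is 1.98 Å long (0.42), C6-N5 is 1.51 Å long (0.87).

How high is the top itself? The calculation finds a barrier in electronic energy above the complex of the two partners at B3LYP-D3(BJ)/def2-SVP in the gas phase that comes to 89.3 kcal/mol. A second functional on the same geometry gives a barrier in electronic energy above the complex of the two partners at ωB97M-V/def2-TZVP//B3LYP-D3(BJ)/def2-SVP in the gas phase that comes to 91.5 kcal/mol. As to the height, the blind forecast of 50.0 kcal/mol for the barrier in electronic energy above the complex of the two partners at B3LYP-D3(BJ)/def2-SVP in the gas phase came out 39.3 kcal/mol too low.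

Where on the path does the top lie? The transition state comes at 27% of the stretch of the path in which the bonds change. Concerning its character, the blind forecast that the transition state would be central holds: judged by how far the bond changes have come, the transition state is central.

In what sequence do the bonds change? The forecast that C8-C6 would change before C6-N5 along the path holds: along the path C8-C6 changes before C6-N5. For the nitrogen-nitrogen contact, along the path N3-N5 changes before C6-N5.

Does the path divide into separate phases? The blind forecast that the path would run in two stages does not hold: along the path the bonds change in one stage.

What remains is the product end of the stretch. The thing to look at there is the distance between C6 and the departing N5, next to the two bonds that hold the inserted unit: 99% into the stretch of the path in which the bonds change, the electronic energy at B3LYP-D3(BJ)/def2-SVP in the gas phase stands at 50.8 kcal/mol above the complex of the two partners; C8-C6 is 1.54 Å long (bond order 0.94), N3-N5 is 1.41 Å long (1.02), C6-N5 is 2.18 Å long (0.16).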